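`Clc1ccc([C:2]#[N+:5][S-:8])cc1.CO[C:3]#[CH:6]>>CO[c:3]1[s:8][n:5][c:2](-c2ccc(Cl)cc2)[cH:6]1`

`Clc1ccc([C:2]#[N+:5][S-:8])cc1.c1coc([C:3]#[CH:6])n1>>Clc1ccc(-[c:2]2[n:5][s:8][c:3](-c3ncco3)[cH:6]2)cc1`

The pair shown is made of two reactions of a single class: each time, from left to right as drawn, a 1,3-dipolar cycloaddition of a nitrile sulfide to an alkyne.

Both reactions start from the same nitrile sulfide: C2 carries a para-chlorophenyl group and is triple-bonded to N5, and N5 carries S8. The partner on the left-hand side is a terminal alkyne each time, with C6 bearing hydrogen and triple-bonded to C3. The right-hand side of each reaction is a single molecule, an isothiazole. Its ring has five members: one sulfur, one nitrogen and three carbons. Two bonds are new on the right-hand side, C2-C6 and S8-C3, and these close the ring. As drawn, no pair of atoms bonded on the left-hand side comes apart. The triple bonds C2-N5 and C6-C3 are gone, and ring bonds join the same atoms on the right-hand side.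

The one group that is changed is the substituent on C3. In the methoxy member it is a methoxy group, tied to C3 through its oxygen. In the oxazol-2-yl member it is an oxazole ring, tied to C3 through the ring carbon between its oxygen and its nitrogen. On both sides of each reaction the group sits directly on C3, an atom whose bonds change: on the left-hand side at one end of the alkyne, on the right-hand side on the ring carbon bonded to S8.

The reaction energies compared are electronic ones, from the single level B3LYP-D3(BJ)/def2-SVP; one definition serves both members: right-hand side less left-hand side, taken between the separate, relaxed molecules of the two sides; reaction energies are ranked with their signs, the more negative being the lower, and not ranked at 1.0 kcal/mol or less apart; reactants and products keep their gas-phase structures, and the solvent model is applied to these in a single-point calculation.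

For the reaction energy in the gas phase the calculation returns -87.2 kcal/mol for the methoxy member and -85.0 kcal/mol for the oxazol-2-yl member, so that the methoxy member lies 2.2 kcal/mol lower.

In a conductor-like polarizable continuum model of acetonitrile, -84.1 kcal/mol is computed as the reaction energy of the methoxy member, -80.8 kcal/mol as that of the oxazol-2-yl member: the methoxy member is lower in reaction energy by 3.3 kcal/mol.

Subtracting the methoxy member's reaction energy from the oxazol-2-yl member's gives the energy of a formal exchange: the oxazol-2-yl member's reaction forwards, the methoxy member's backwards.

Putting the conductor-like model of acetonitrile in place of the gas phase shifts the methoxy member's reaction energy by +3.1 kcal/mol and the oxazol-2-yl member's by +4.2 kcal/mol; that takes the difference from +2.2 kcal/mol to +3.3 kcal/mol: a change of 1.1 kcal/mol.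

For this class the count runs over 434 pairs, which draw on 325 reactions: this change of medium shifts a reaction energy by 3.4 kcal/mol and the difference within a pair by 0.4 kcal/mol, median sizes; in eight pairs out of ten the difference changes by at most 0.9 kcal/mol; a lower member is named in the gas phase in 229 pairs; in the conductor-like model of acetonitrile that member stays lower in 196, gives way in 6, and the call is too close in 27; this pair is one of the pairs counted for the class.

In the case of one more pair from this class, carry the difference in the gas phase over unchanged; eight times out of ten the difference in the conductor-like model of acetonitrile lies within 0.9 kcal/mol of that; of the 229 ranked pairs the ranking survives in 196; one reaction energy alone shifts by 3.4 kcal/mol in the median, at least double the 0.4 kcal/mol of a difference; what is measured is the change of medium, not the error of the continuum model.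

For this pair the rule is off by 1.1 kcal/mol, a miss outside the 0.9 kcal/mol that covers eight pairs in ten; in the gas phase as in the conductor-like model of acetonitrile, the lower reaction energy belongs to the methoxy member.

How often such an estimate holds was counted on some computed cases of the class; for further cases it may hold less often.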